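A forecaster would start from the diazo carbon and the terminal alkyne in `C[C:1](C)=[N+:6]=[N-:8].Fc1cc(F)cc(C[C:2]#[CH:4])c1>>C[C:1]1(C)[N:6]=[N:8][CH:4]=[C:2]1Cc1cc(F)cc(F)c1`. The step drawn here, read from left to right, is a 1,3-dipolar cycloaddition of a diazo compound to an alkyne. Partner A is `C[C:1](C)=[N+:6]=[N-:8]`, which bears C1, N6 and N8, and partner B is `[CH:4]#[C:2]Cc1cc(F)cc(F)c1`, which bears C2 and C4. In partner A, C1 carries two methyl groups and is joined to N6, which stands between C1 and N8. N6 carries the positive formal charge and N8 the negative one. In partner B, C2 and C4 share the triple bond. C4 carries a hydrogen atom, and C2 carries a methylene group that leads to a benzene ring with two fluorine atoms. Two bonds form, C1-C2 and N8-C4, and the product ring runs C1, N6, N8, C4, C2, which makes five atoms. In that ring C1-N6 drops to a single bond. C2-C4 is drawn triple in partner B and double in the product.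

The forecaster reasoned that the two methyl groups on C1 would raise the highest occupied orbital of partner A. It expected a favourable interaction of that orbital with the empty orbital of the alkyne. The forecaster judged that the loss of entropy and the need to bend the linear alkyne would push up the free-energy barrier above the complex of the two partners. For the geometry of the transition state, the forecaster expected C1-C2 to be the shorter forming contact, because it thought that this bond carried most of the orbital overlap. N8-C4 between the terminal nitrogen and the terminal alkyne carbon should be the longer contact. The forecaster reasoned that the alkyne was unactivated and that the ring closure would release considerable energy. It concluded that the transition state should lie early on the path.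

Now the calculation, and with it a convention for the energies: the level is ωB97M-V/def2-TZVP//B3LYP-D3(BJ)/def2-SVP in the gas phase, the energies are given in free energy (harmonic, 1 atm) and a barrier is counted from the complex of the two partners, unless something else is named. How many stages does the path have? The path runs in one stage. The first height to name is a barrier of 9.5 kcal/mol above the separated molecules, in electronic energy at B3LYP-D3(BJ)/def2-SVP in the gas phase. The calculation then gives a barrier of 21.7 kcal/mol above the complex of the two partners, in free energy (harmonic, 1 atm) at ωB97M-V/def2-TZVP//B3LYP-D3(BJ)/def2-SVP in the gas phase. The blind forecast of 22.0 kcal/mol for the barrier in free energy (harmonic, 1 atm) above the complex of the two partners at ωB97M-V/def2-TZVP//B3LYP-D3(BJ)/def2-SVP in the gas phase came out 0.3 kcal/mol too high, which counts as a hit. The balance of the whole step is a reaction energy that comes to -46.7 kcal/mol between the minima at the two ends of the path, in free energy (harmonic, 1 atm) at ωB97M-V/def2-TZVP//B3LYP-D3(BJ)/def2-SVP in the gas phase.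

What does it cost the two molecules to reach the saddle point? The electronic distortion energy of partner A at B3LYP-D3(BJ)/def2-SVP in the gas phase, 15.7 kcal/mol, is larger than that of partner B, 11.2 kcal/mol. Against this cost stands an electronic interaction energy of -17.3 kcal/mol between the two distorted partners at the transition state at B3LYP-D3(BJ)/def2-SVP in the gas phase. Two further quantities describe the electrons at that point. Bond orders are Wiberg bond orders in the IAO basis and charges are IAO charges, at B3LYP-D3(BJ)/def2-SVP. Partner A has given up 0.12 e of charge at the transition state, and partner B has taken up 0.12 e of charge at the transition state.

The geometry comes next. The optimised saddle point shows a C1-C2 distance of 2.32 Å at the transition state. The forecast of 2.25 Å for C1-C2 came out 0.07 Å too short, which counts as a hit. The second forming bond in that structure has an N8-C4 distance of 2.27 Å. The forecast of 2.45 Å for N8-C4 came out 0.18 Å too long. The product end of the path has a C1-C2 distance of 1.51 Å at the product end of the path and an N8-C4 distance of 1.43 Å.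

How far have the bonds come at the saddle point? The bond order of C1-C2 at the transition state, 0.27, and that of N8-C4, 0.27, are about the same. Within the partners, the calculation shows a C1-N6 bond order of 1.28 at the transition state, a C2-C4 bond order of 2.56 and an N6-N8 bond order of 2.27. C1-C2 has covered 28% of the way to its product bond order, and N8-C4 has covered 24% of the way to its product bond order. The two forming bonds have made 26% of their change in bond order on average. The blind forecast that the transition state would be early holds: the transition state is early.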